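Which bonds are new and which are gone on the product side of `O=[C:5]([CH:4]=[N+:7]=[N-:8])[CH2:6]C1OCCO1>>[N:8]#[N:7].O=[C:5]=[CH:4][CH2:6]C1OCCO1`?

C4 carries the diazo group of the reactant `[N-:8]=[N+:7]=[CH:4][C:5](=O)[CH2:6]C1OCCO1`. N7, with a formal positive charge, is bonded to C4 and to the terminal N8, which bears a formal negative charge. C4 also bears one hydrogen. Next to C4 stands C5, the carbonyl carbon of a ketone. C5 is also bonded to C6, a methylene carbon, and C6 carries a dioxolane ring. That dioxolane is a five-membered ring with two oxygen atoms.

The step drawn here, read from left to right, is a Wolff rearrangement.

The product side holds two molecules. One is dinitrogen, `[N:8]#[N:7]`, made up of N7 and N8. The other is the ketene `O=[C:5]=[CH:4][CH2:6]C1OCCO1`, in which C5 stands between the oxygen and C4. One bond is new: C6-C4 forms, and C6 is now attached at C4. Two bonds are gone: C6-C5 breaks, and C4-N7 breaks. C5-C4 rises to a double bond. N7-N8, drawn double on the left, is drawn triple on the right. The formal charges of N7 and N8 are absent from the product side.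

The level is B3LYP-D3(BJ)/def2-SVP in the gas phase, for geometries and harmonic frequencies too; a reaction energy here is the product side's energy less the reactant side's, taken between the separate, relaxed molecules of the two sides; in this class one molecule becomes two; each species counts as an ideal gas at 1 atm, 298.15 K. This step's reaction energy: -23.7 kcal/mol in electronic energy, -36.0 kcal/mol in free energy; the correction is -12.3 kcal/mol. -10.4 kcal/mol is the entropy term by itself: splitting one molecule into two trades vibration for translation and rotation; beside the entropy term stands -1.9 kcal/mol of zero-point energy and thermal enthalpy. Whatever the class, over 8,144 computed steps in which one molecule becomes two, the largest with 24 non-hydrogen atoms, the correction has a median of -15.1 kcal/mol, and four in five lie between -17.1 kcal/mol and -13.3 kcal/mol; so a step of no known class is estimated by its electronic reaction energy less 15.1 kcal/mol, with 2.0 kcal/mol as the margin. The margin is too narrow for some kinds of splitting, though, which take off about 18 kcal/mol. Set apart as this class, 110 counted steps show a median correction of -12.7 kcal/mol, with -13.3 kcal/mol to -12.1 kcal/mol for four in five; the step told here stands inside that range. To estimate the reaction energy in free energy of a further step of this class, take 12.7 kcal/mol off its electronic reaction energy and allow 0.6 kcal/mol, that range's farthest reach from its median; such a margin covers the correction alone and says nothing of how accurate either reaction energy is. On this step the coarser rule gives -38.8 kcal/mol against -36.0 kcal/mol computed: 2.8 kcal/mol apart, outside the coarser rule's margin of 2.0 kcal/mol. The class's rule on this step: -23.7 kcal/mol less 12.7 kcal/mol gives -36.4 kcal/mol, 0.4 kcal/mol from the computed -36.0 kcal/mol, inside the class's margin of 0.6 kcal/mol; on this step the class's rule is the closer of the two. B3LYP-D3(BJ)/def2-SVP puts this step's electronic reaction energy too high: on the same geometries ωB97M-V/def2-TZVP gives -35.3 kcal/mol.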